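What can be read off the drawn structures, before any number is called in? The aldehyde `C[Si](C)(C)OCC=O` meets either the chloro ketene `O=C=CCl` or the fluoro ketene `O=C=CF`. The labelled reaction of the chloro member is `O=[C:1]=[CH:2]Cl.C[Si](C)(C)OC[CH:5]=[O:6]>>C[Si](C)(C)OC[C@@H:5]1[C@@H:2](Cl)[C:1](=O)[O:6]1`, and the fluoro member has fluorine in place of chlorine. Two bonds form: C2-C5 and C1-O6. The product carries a ring of four atoms. The halogen stands directly on C2, an atom that takes on a new bond. C5 carries the silyloxymethyl group in both members, and C1 stands next to the halogen-bearing carbon.

Which member should have the lower barrier, judged from the structures alone? The forecaster reasoned that C2 would accumulate negative charge on the way to the transition state. It reasoned that chlorine would stabilize such a charge well with its diffuse, polarizable lone pairs. The forecaster thought that the compact lone pairs of fluorine would repel it. It concluded that the chloro member would have the lower barrier, and it guessed the size of the gap.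

The level is ωB97M-V/def2-TZVP//B3LYP-D3(BJ)/def2-SVP in the gas phase and the energies are given in electronic energy, unless something else is named; a barrier is counted from the separated molecules. The blind forecast that the chloro member would have the lower barrier does not hold: the barrier in electronic energy above the separated molecules at ωB97M-V/def2-TZVP//B3LYP-D3(BJ)/def2-SVP in the gas phase for the chloro member, 14.6 kcal/mol, is higher than that for the fluoro member, 9.6 kcal/mol. On the size of the gap, the blind forecast of 2.0 kcal/mol for the gap by which the chloro member would lie below the other, both barriers taken in electronic energy above the separated molecules at ωB97M-V/def2-TZVP//B3LYP-D3(BJ)/def2-SVP in the gas phase, came out 7.0 kcal/mol too large. In the calculation, the barrier in electronic energy above the separated molecules at ωB97M-V/def2-TZVP//B3LYP-D3(BJ)/def2-SVP in the gas phase of the chloro member lies 5.0 kcal/mol above that of the fluoro member. How does the same pair stand with the method used for the geometries? The barrier in electronic energy above the separated molecules at B3LYP-D3(BJ)/def2-SVP in the gas phase for the fluoro member, 5.6 kcal/mol, is lower than that for the chloro member, 10.3 kcal/mol.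

What has to be known next is the shape of each transition state. The halogen stands on C2, and the bond to ask about now is C2-C5. In the optimised structures, C2-C5 at the transition state of the chloro member, 2.23 Å, is shorter than that bond at the transition state of the fluoro member, 2.30 Å. Then C1-O6, the other new bond: how does it stand in each member, and how evenly do the two bonds change? The bond orders are of Wiberg's kind, in the IAO basis, at B3LYP-D3(BJ)/def2-SVP. The two members are about the same in the C1-O6 distance, the mean share of their change in bond order that the two forming bonds have made and the synchronicity, all at the transition state. Which bond is further along within each member? C1-O6 and C2-C5 are about equally far along at the transition state of the chloro member, and C1-O6 and C2-C5 are about equally far along at the transition state of the fluoro member. And where on the path does the saddle point lie? The transition state is early in both members. Where does the step end? The reaction energy in electronic energy between the separate, relaxed molecules of the two sides at ωB97M-V/def2-TZVP//B3LYP-D3(BJ)/def2-SVP in the gas phase for the fluoro member, -47.8 kcal/mol, is lower than that for the chloro member, -41.0 kcal/mol.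

Does the C2-C5 distance at the transition state go along with the barrier here?

In this pair the lower barrier in electronic energy above the separated molecules at ωB97M-V/def2-TZVP//B3LYP-D3(BJ)/def2-SVP in the gas phase goes with the longer C2-C5 distance at the transition state.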